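Question: for the step `C[C:7]1=[CH:1][C:6](=O)[C@:4]1(C)c1ccncc1>>C/[C:7]([CH:1]=[C:6]=O)=[C:4](/C)c1ccncc1`, which bonds change, and what is its barrier in two kinds of calculation, with what allowance for a next step of its class?

Answer: C6-C4 breaks, C6-C1 rises to a double bond, C7-C4 rises to a double bond, and C1-C7 drops to a single bond. The step drawn here, read from left to right, is an electrocyclic ring opening of a cyclobutenone to a vinylketene.

The reactant is a ring of four carbons, running C7, C1, C6, C4 and closed by the bond between C4 and C7. C1 and C7 carry the ring double bond, C6 is the carbonyl carbon, and C4 is the saturated ring carbon. C7 bears a methyl group. C1 bears one hydrogen, the only hydrogen on any of the four reacting atoms. C6 bears its oxygen and has C1 and C4 as ring neighbours. C4 bears the two substituents that make it the one stereocentre of the reactant as drawn: a methyl group and a pyridine ring, joined through the carbon opposite the ring nitrogen. The bond that breaks therefore joins the carbonyl carbon to this fully substituted carbon.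

The product is open-chain. C6 is now the central carbon of a ketene unit, doubly bonded to C1 and to its oxygen, and C1 keeps its hydrogen. The new double bond joins C7, with its methyl group, to C4, with its methyl group and pyridine ring, and the structure is drawn with the two methyl groups trans across that bond.

Both barriers are electronic energies in the gas phase, counted from the minimum at the reactant end of the path, on geometries from B3LYP-D3(BJ)/def2-SVP.

At B3LYP/def2-SVP this step's barrier is 25.0 kcal/mol, at B3LYP-D3(BJ)/def2-SVP 24.7 kcal/mol: a move by -0.3 kcal/mol.

The 91 steps of its class computed alike show -0.6 kcal/mol in the median for that change, eight of ten between -1.0 kcal/mol and -0.3 kcal/mol: this step lies at the upper edge of that span.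

A next step of this class computed alike: its barrier at B3LYP/def2-SVP plus the class's median, give or take 0.4 kcal/mol, is what to expect at B3LYP-D3(BJ)/def2-SVP: it held in eight of ten or more of these steps.

For this step too the sum came within the allowance: 24.4 kcal/mol, 0.3 kcal/mol from its barrier at B3LYP-D3(BJ)/def2-SVP.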